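Start with what sits around the sulfur in `CC(=O)c1ccc([C@@H:8]2[CH:6]=[CH:5][CH2:1][S:7]2(=O)=O)cc1>>CC(=O)c1ccc(/[CH:8]=[CH:6]\[CH:5]=[CH2:1])cc1.O=[S:7]=O`. S7 carries two oxygens, so it is a sulfonyl group, and it has two carbon neighbours, C1 and C8, in a five-membered ring. C1 is a plain methylene with nothing on it but hydrogens. C8 holds one hydrogen and the aryl group, a six-membered carbon ring with an acetyl group para to C8. Between these two carbons stand C5 and C6, which share the one double bond of the ring as drawn. So the two carbons on sulfur are different: one is bare and the other is benzylic. Now the right-hand side. The sulfur has left with both of its oxygens as `O=[S:7]=O`, and the four carbons remain as the open-chain diene `[CH2:1]=[CH:5]/[CH:6]=[CH:8]\c1ccc(C(C)=O)cc1`. Along that chain the order is the aryl group, C8, then C6, C5 and C1, with C1 as the methylene end. The drawn diene has Z geometry at the double bond next to the aryl group. Two bonds break, and these are the two that hold the sulfur in the ring: C8-S7 breaks and C1-S7 breaks. No link forms between atoms that were apart. The rest is a reshuffle along the four carbons: C8-C6 rises to a double bond, C5-C1 rises to a double bond, and C6-C5 drops to a single bond. The acetyl group and the aryl ring stand outside all of these changes as drawn. The drawing gives the bookkeeping and leaves one practical question: how high is the barrier to getting the sulfur out? No structure was relaxed in a solvent: each number there rests on single points at the gas-phase geometries and is set against the gas phase; energies are electronic, at B3LYP-D3(BJ)/def2-SVP, the barrier counted from the minimum at the reactant end of the path; 0.5 kcal/mol or less counts as about the same. For the exit of S7 from the ring, the calculation gives a barrier of 18.5 kcal/mol in the gas phase. In acetonitrile the conductor-like model raises the barrier by 1.9 kcal/mol and SMD raises it by 1.8 kcal/mol. In toluene the conductor-like model raises the barrier by 1.1 kcal/mol and SMD raises it by 0.8 kcal/mol. Acetonitrile leaves the barrier 0.8 kcal/mol above where toluene leaves it, both in the conductor-like model. By charge is meant the IAO charge. The labelled atoms are S7 and the four ring carbons C8, C6, C5 and C1 as drawn, and at them C8-S7 and C1-S7 break, C8-C6 and C5-C1 rise to double bonds, and C6-C5 drops to a single bond. At the transition state the labelled atoms bear 0.62 e less charge, signs aside, than at the reactant end of the path. Take 100 steps computed alike whose labelled atoms bear over 0.10 e less charge, signs aside, at the transition state: acetonitrile in the conductor-like model lowers the barrier in 31 of them, leaves it about the same in 37 and raises it in 32; this step is among the 32 with the higher barrier; in SMD acetonitrile raises this step's barrier. This step's gas-phase barrier is better taken from ωB97M-V/def2-TZVP, which on the same geometries gives 33.8 kcal/mol.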